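The bonds to be made and broken are read from the reaction as drawn, `C[Si](C)(C)C[C:9]1=[CH:7][C:6](=O)[C@H:8]1C#N>>C[Si](C)(C)C/[C:9]([CH:7]=[C:6]=O)=[CH:8]\C#N`: C6-C8 breaks, and no bond forms between atoms that were unbonded. As drawn, from left to right, this step is an electrocyclic ring opening of a cyclobutenone to a vinylketene. The reactant, `C[Si](C)(C)C[C:9]1=[CH:7][C:6](=O)[C@H:8]1C#N`, is a cyclobutenone: a four-membered carbon ring that holds one ketone and one carbon-carbon double bond. The ring atoms are C6, C7, C9 and C8, in that sequence. C6 is the carbonyl carbon. C7 carries one hydrogen and is double-bonded to C9. C9 bears a trimethylsilylmethyl group, whose methylene links the ring to silicon. C8 is a stereocentre with one hydrogen and a cyano group, and it is bonded to C6 and C9. The product, `C[Si](C)(C)C/[C:9]([CH:7]=[C:6]=O)=[CH:8]\C#N`, is an open chain. C6 is its ketene carbon, bonded to oxygen and to C7. C6-C7 rises to a double bond, C7-C9 drops to a single bond, and C9-C8 rises to a double bond. The stereocentre at C8 is gone: C8 is now an alkene carbon, and its cyano group is drawn on the same side of the double bond as the trimethylsilylmethyl group on C9. One set of geometries, optimised at B3LYP-D3(BJ)/def2-SVP, serves both levels; a reaction energy is the difference between the minima at the two ends of the path; all energies are electronic energies in the gas phase. At M06-2X/def2-TZVP this step's reaction energy is -6.8 kcal/mol; at ωB97M-V/def2-TZVP it is -4.3 kcal/mol; the shift is +2.5 kcal/mol. For this class (127 counted steps), shifts run from +2.1 kcal/mol to +3.4 kcal/mol in eight cases of ten, with a median of +2.6 kcal/mol; this step is among those counted and lies inside that span. With a further step of this class in hand, the estimate of the reaction energy at ωB97M-V/def2-TZVP is the value at M06-2X/def2-TZVP plus 2.6 kcal/mol, with a margin of 0.8 kcal/mol, that span's farthest reach from its median; what the margin covers is the shift's spread among the counted steps, not the error of either level. Worked on this step, -6.8 kcal/mol plus 2.6 kcal/mol makes -4.2 kcal/mol; the value computed at ωB97M-V/def2-TZVP is -4.3 kcal/mol, a gap of 0.1 kcal/mol, inside the margin.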